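What happens to the atoms in this step, and what barrier can I allow for on a next step of its kind?

Start with the drawing, `N[C:6](/[N:2]=[CH:3]/N)=[C:1](O)O>>N[C:6]1=[N:2][CH:3](N)[C:1]1(O)O`, and with what sits at the reacting atoms: C1 carries two hydroxyl groups, C6 carries one amino group, C3 carries one amino group and one hydrogen, and N2 is bonded to C6 and C3 alone. The steps of one class all share one pattern of changing bonds between the same elements; in this step a carbon-carbon bond forms, a carbon-nitrogen single bond becomes a double bond, a carbon-carbon double bond becomes a single bond and a carbon-nitrogen double bond becomes a single bond; the members are steps that start from one molecule, taken from a public data set and computed anew. Of a structure only the changing bonds, and which of them have an atom in common, decide on membership; 10 non-hydrogen atoms is the largest member's size.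

Now read the reactant along its backbone. It is one open-chain molecule in which C1, C6, N2 and C3 stand in a row: C1-C6 is a carbon-carbon double bond, C6-N2 a single bond and N2-C3 a carbon-nitrogen double bond. The hydroxyl groups and the amino group on C6 lie on the carbon-carbon double bond, while the amino group on C3 lies on the carbon-nitrogen double bond. C1 and C3 stand at the two ends of that row, and they are the atoms that meet: C1-C3 forms. C1-C6 drops to a single bond, C6-N2 rises to a double bond, and N2-C3 drops to a single bond. What is new in the product is a ring of four atoms, closed by C1-C3, with its one double bond between C6 and N2. C1 bears two hydroxyl groups and C3 an amino group and a hydrogen, each now on a carbon with four single bonds, and the amino group on C6 now stands on the carbon of the ring's carbon-nitrogen double bond.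

Both barriers are electronic energies in the gas phase, counted from the minimum at the reactant end of the path, on geometries from B3LYP-D3(BJ)/def2-SVP. This step's barrier reads 39.3 kcal/mol at B3LYP/def2-SVP and 38.7 kcal/mol at B3LYP-D3(BJ)/def2-SVP, a move by -0.6 kcal/mol. Eight of ten of the 289 steps of its class computed alike show a move between -0.8 kcal/mol and +0.1 kcal/mol, with a median of -0.3 kcal/mol: this step lies inside that span. A small median move, -0.3 kcal/mol: the allowance is what to mind; for a next step of this class computed alike, add the class's median to its barrier at B3LYP/def2-SVP and allow 0.5 kcal/mol either way for the barrier at B3LYP-D3(BJ)/def2-SVP: it held in eight of ten or more of these steps. This step itself: 39.3 kcal/mol at B3LYP/def2-SVP against 38.7 kcal/mol at B3LYP-D3(BJ)/def2-SVP, 0.6 kcal/mol apart; with the median added 39.0 kcal/mol, 0.3 kcal/mol apart: within the allowance. This step is itself among the 289 steps counted.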